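`COC(=O)CC(C)(C)[c:5]1[n:3][s:7][c:9](=O)[o:8]1`

Bonds to track in this step, C5-O8 and S7-C9, as drawn here: `COC(=O)CC(C)(C)[c:5]1[n:3][s:7][c:9](=O)[o:8]1>>COC(=O)CC(C)(C)[C:5]#[N+:3][S-:7].O=[C:9]=[O:8]`.

The step drawn here, read from left to right, is a loss of carbon dioxide from a 1,3,4-oxathiazol-2-one to a nitrile sulfide.

The reactant, `COC(=O)CC(C)(C)[c:5]1[n:3][s:7][c:9](=O)[o:8]1`, is one molecule with a five-membered ring and a single side chain. Going round the ring from C5, the atoms are N3, S7, C9 and O8, and O8 closes back onto C5. C9 also carries a carbonyl oxygen outside the ring. The side chain on C5 starts at a carbon with two methyl groups, and its methylene arm ends in a methyl ester. Two bonds break, C5-O8 and S7-C9, and no bond forms between atoms that were previously unjoined. Cutting the ring at those two places gives two separate molecules. One is the nitrile sulfide `COC(=O)CC(C)(C)[C:5]#[N+:3][S-:7]`, which holds C5, N3 and S7 in an open chain with S7 at its end. Here C5-N3 is drawn as a triple bond, N3 has a formal plus charge and S7 a formal minus charge. The other is carbon dioxide, `O=[C:9]=[O:8]`, built from C9, O8 and the carbonyl oxygen. C9-O8 rises to a double bond.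

Both reaction energies are taken between the separate, relaxed molecules of the two sides, the reactant side's energy being taken off the product side's; the level is B3LYP-D3(BJ)/def2-SVP in the gas phase, for geometries and harmonic frequencies too; in this class one molecule becomes two; 298.15 K, every species an ideal gas at 1 atm. The correction of this step is -14.5 kcal/mol: its reaction energy is 17.2 kcal/mol in electronic energy and 2.7 kcal/mol in free energy. By itself the entropy term is -13.2 kcal/mol: each of the two products has translation and rotation of its own, where the one reactant had a single share; the remaining -1.3 kcal/mol of the correction comes from zero-point energy and thermal enthalpy. Over 8,144 computed steps of every class in which one molecule becomes two (up to 24 non-hydrogen atoms), the middle one of the corrections is -15.1 kcal/mol; four in five stay between -17.1 kcal/mol and -13.3 kcal/mol; for a step whose class is not counted, that gives: electronic reaction energy less 15.1 kcal/mol, margin 2.0 kcal/mol. That margin comes from the steps counted, most of which lose a small molecule, and does not hold for every class: many steps that split a molecule take off about 18 kcal/mol. Narrowed to this class (261 counted steps) the median correction is -14.0 kcal/mol and four in five fall between -14.4 kcal/mol and -13.8 kcal/mol; this step's own correction lies under that range. For a further step of the class: take 14.0 kcal/mol off its electronic reaction energy to obtain the one in free energy; margin 0.4 kcal/mol, as far as that range reaches from the median; neither margin says how accurate a reaction energy is at this level: each measures the spread of the correction. On this step the coarser rule gives 2.1 kcal/mol against 2.7 kcal/mol computed: 0.6 kcal/mol apart, inside the coarser rule's margin of 2.0 kcal/mol. By the class's rule the estimate is 17.2 kcal/mol less 14.0 kcal/mol, or 3.2 kcal/mol: a gap of 0.5 kcal/mol to the computed 2.7 kcal/mol, outside that rule's margin of 0.4 kcal/mol; here the class's rule comes nearer.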